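`COC[C:5]#[N+:8][CH2-:7].FC(F)(F)[C:9]#[N:6]`

Two bonds have to be made, C5-C9 and C7-N6, and none is drawn as breaking. The whole change stands in one line: `COC[C:5]#[N+:8][CH2-:7].FC(F)(F)[C:9]#[N:6]>>COC[C:5]1=[N:8][CH2:7][N:6]=[C:9]1C(F)(F)F`. Take nothing from that line on trust; read it atom by atom. C5 carries the methoxymethyl group and is drawn with a triple bond to N8. N8 bears the formal plus charge, and C7, the methylene end on N8, bears the formal minus charge. In the other molecule, C9 carries the trifluoromethyl group and is drawn with a triple bond to N6. One molecule therefore brings C5 and C7, with N8 between them, and the other brings C9 and N6.

As drawn, from left to right, this step is a 1,3-dipolar cycloaddition of a nitrile ylide to a cyano group.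

The product holds a five-membered ring. Walk round it and the atoms come as C5, N8, C7, N6 and C9. C5 keeps its methoxymethyl group there, C9 keeps its trifluoromethyl group, and C7 is a methylene group between the two nitrogens. C5-N8 and C9-N6 are each drawn triple on the left and double on the right.

Numbers come next, and their terms must be plain. The level is B3LYP-D3(BJ)/def2-SVP in the gas phase, the energies are given in electronic energy and a barrier is counted from the complex of the two partners, unless something else is named. Throughout, charges are IAO charges and bond orders are Wiberg bond orders in the IAO basis.

How far apart stand C5 and C9, and C7 and N6, near the reactant end of the stretch? 2% of the way along the stretch of the path in which the bonds change, the electronic energy at B3LYP-D3(BJ)/def2-SVP in the gas phase lies 0.7 kcal/mol above the complex of the two partners; C5-C9 measures 2.46 Å (bond order 0.13), C7-N6 measures 2.95 Å (0.07).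

How high is the barrier on this path? The calculation finds a 1.6 kcal/mol barrier above the complex of the two partners, in electronic energy at B3LYP-D3(BJ)/def2-SVP in the gas phase. Beside it stands a 3.3 kcal/mol barrier above the complex of the two partners, in electronic energy at ωB97M-V/def2-TZVP//B3LYP-D3(BJ)/def2-SVP in the gas phase.

Where does the transition state lie on the way? The transition state lies at 28% of the stretch of the path in which the bonds change. How far have the bond changes come at that saddle point? Judged by how far the bond changes have come at the transition state, 17% on average (under 40% early, over 60% late), the transition state is early; the per cent of the stretch says where it lies on the way, which is another measure. The path runs in two stages through a single transition state, with no minimum between them.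

What do C5-C9 and C7-N6 measure near the close of the stretch? 97% of the way along the stretch of the path in which the bonds change, the electronic energy at B3LYP-D3(BJ)/def2-SVP in the gas phase lies 52.1 kcal/mol below the complex of the two partners; C5-C9 measures 1.56 Å (bond order 0.98), C7-N6 measures 1.60 Å (0.93). From the point at 97% of that stretch the energy has 10.8 kcal/mol yet to fall to the minimum at the product end of the path. For the step, the calculation gives a -62.9 kcal/mol reaction energy between the minima at the two ends of the path, in electronic energy at B3LYP-D3(BJ)/def2-SVP in the gas phase.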